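Look at what sits on the reacting atoms in this reaction: `CC(C)O[C:6](=[O:8])[CH:4]=[C:1]=[O:2].CCC[CH:5]=[O:7]>>CCC[C@@H:5]1[O:8][C:6](OC(C)C)=[CH:4][C:1](=[O:2])[O:7]1`. On the left you have a ketene: C1 carries O2 by one double bond and C4 by another. What is on C4? One hydrogen and the ester carbon C6, which bears O8 as its carbonyl oxygen and an isopropoxy group through its other oxygen. So the chain O8, C6, C4, C1 runs from the ester oxygen to the ketene carbon. Keep your eye on its two ends. The second molecule is butanal: C5 carries a hydrogen and a propyl chain, and its double bond goes to O7.

Now read across the arrow. What has joined what? In the product O8 is attached to C5 and O7 is attached to C1, so the two ends of the chain have picked up the two atoms of the aldehyde group. The product has a six-membered ring with two oxygens in it. What has become of the double bonds? As drawn, the product has a double bond between C6 and C4, and single bonds from C6 to O8, from C4 to C1 and from C5 to O7. C1 is a carbonyl carbon with O2 on it and O7 beside it. C6 is a ring carbon bearing O8 and the isopropoxy oxygen. C5 carries O7, O8, its hydrogen and the propyl chain, and it is a stereocentre as drawn. The isopropoxy group and the propyl chain have no bond that changes.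

How high is the barrier to this step?

Each number in a solvent rests on single points at the gas-phase geometries, in electronic energy at B3LYP-D3(BJ)/def2-SVP, and is set against the gas phase; the barrier is counted from the complex of the two partners; up to 0.5 kcal/mol counts as about the same. The calculation gives a barrier of 6.8 kcal/mol in the gas phase. In the conductor-like model acetonitrile raises the barrier by 0.3 kcal/mol and toluene raises it by 0.2 kcal/mol: both count as about the same as in the gas phase. In SMD acetonitrile lowers the barrier by 0.4 kcal/mol and toluene lowers it by 0.3 kcal/mol: both count as about the same as in the gas phase. The two continuum models part most for acetonitrile: SMD gives a barrier 0.7 kcal/mol lower than the conductor-like model. By charge is meant the IAO charge. The labelled atoms are the ketene carbons C1 and C4 with O2 on C1, the ester carbon C6 with O8, and the aldehyde carbon C5 with O7; at them O8-C5 and C1-O7 form, C6-C4 rises to a double bond, and O8-C6, C4-C1 and C5-O7 each drop to a single bond. The labelled atoms bear about as much charge, whatever its sign, at the transition state as at the reactant end of the path. In every 100 steps computed alike whose labelled atoms bear about as much charge, signs aside, at the transition state, acetonitrile in the conductor-like model lowers the barrier in 46, raises it in 18 and leaves it about the same in 36: this step belongs to the 36 with about the same barrier; in SMD acetonitrile leaves this step's barrier about the same.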